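How high is the barrier of this step, when one saddle point seems to come with so many different numbers?

Let us start with the drawing: `Clc1ccc([N:4]=[N+:3]=[N-:7])cc1.C[C:1](C=O)=[CH2:9]>>C[C@:1]1(C=O)[N:4](c2ccc(Cl)cc2)[N:3]=[N:7][CH2:9]1`. In the azide, N4 carries the chlorinated aryl ring, N3 is the central nitrogen with the formal plus charge, and N7 is the terminal nitrogen. In the other partner, C1 carries a methyl group and the aldehyde group, while C9 is a bare methylene end. N4-C1 and N7-C9 form, and a ring of five atoms closes. C1-C9 drops to a single bond, and so does N4-N3. As drawn, from left to right, this step is a 1,3-dipolar cycloaddition of an azide to an alkene.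

The forecaster reasoned that the new bond at C1 would create a quaternary centre next to N4. It reasoned that this centre would push the barrier upward. The forecaster reasoned that two pi bonds would be traded for two sigma bonds. It expected a clearly exothermic ring closure. It expected the lost conjugation of the alkene with the aldehyde to trim that gain.

Now we need a convention. Unless something else is named, an energy here is an electronic energy at ωB97M-V/def2-TZVP on geometries from B3LYP-D3(BJ)/def2-SVP in the gas phase and a barrier is counted from the separated molecules. On that footing the calculation gives a barrier of 18.8 kcal/mol at ωB97M-V/def2-TZVP//B3LYP-D3(BJ)/def2-SVP in the gas phase, in electronic energy, above the separated molecules. The blind forecast of 22.0 kcal/mol for the barrier in electronic energy above the separated molecules at ωB97M-V/def2-TZVP//B3LYP-D3(BJ)/def2-SVP in the gas phase turned out 3.2 kcal/mol too high.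

Keep the saddle point and change the kind of energy, one term at a time. Zero-point energy brings us to a barrier of 19.6 kcal/mol at ωB97M-V/def2-TZVP//B3LYP-D3(BJ)/def2-SVP in the gas phase, in electronic energy with zero-point energy, above the separated molecules. The enthalpy of activation is the enthalpy difference between the saddle point and the starting molecules, with the zero-point and thermal terms included. The step then has a barrier of 19.2 kcal/mol at ωB97M-V/def2-TZVP//B3LYP-D3(BJ)/def2-SVP in the gas phase, in enthalpy, above the separated molecules. Free energy with the low modes treated separately gives a barrier of 33.2 kcal/mol at ωB97M-V/def2-TZVP//B3LYP-D3(BJ)/def2-SVP in the gas phase, in free energy (low modes after Grimme, 1 atm), above the separated molecules. The other standard state brings a barrier of 31.3 kcal/mol at ωB97M-V/def2-TZVP//B3LYP-D3(BJ)/def2-SVP in the gas phase, in free energy (low modes after Grimme, 1 M), above the separated molecules.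

Now return to electronic energy, keep the geometries and change the method. With the saddle point and the minima on both sides kept as optimised at B3LYP-D3(BJ)/def2-SVP, the barrier in electronic energy above the separated molecules in the gas phase comes to 12.0 kcal/mol at B3LYP-D3(BJ)/def2-SVP, 10.3 kcal/mol at B3LYP-D3(BJ)/6-31G(d), 15.7 kcal/mol at M06-2X/6-31G(d), 21.2 kcal/mol at M06-2X/def2-TZVP and 18.8 kcal/mol at ωB97M-V/def2-TZVP.

The medium is the last choice: at B3LYP-D3(BJ)/def2-SVP, in electronic energy, the SMD (solvation model based on density) continuum model of acetonitrile in place of the gas phase moves the barrier, counted from the separated molecules, by 0.6 kcal/mol: the two values count as about the same.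

The path ends at the ring. The step shows a reaction energy of -20.2 kcal/mol at ωB97M-V/def2-TZVP//B3LYP-D3(BJ)/def2-SVP in the gas phase, in electronic energy, between the minima at the two ends of the path. It also shows a reaction energy of -26.3 kcal/mol at ωB97M-V/def2-TZVP//B3LYP-D3(BJ)/def2-SVP in the gas phase, in electronic energy, between the separate, relaxed molecules of the two sides. The blind forecast of -26.0 kcal/mol for the reaction energy in electronic energy between the separate, relaxed molecules of the two sides at ωB97M-V/def2-TZVP//B3LYP-D3(BJ)/def2-SVP in the gas phase turned out 0.3 kcal/mol too high, which counts as a hit.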